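`O[CH:8]=[CH2:4].[H]/N=C\[CH:2]=O`

Let us start with what sits on the reacting atoms as drawn. All four reactions share one enol, `[CH2:4]=[CH:8]O`: C8 bears the hydroxyl group and C4 is the methylene end. The other reactant is an aldehyde whose carbonyl carbon C2 bears H2 and one further group, and that group is the one position we vary. We write the four aldehydes on the board: `[H]/N=C\C=O` for the iminomethyl (cis) member, `[H]/N=N\C=O` for the diazenyl (cis) member, `[H]/N=C(/N)C=O` for the carbamimidoyl member and `CCC=O` for the ethyl member.

Now the changes, which are the same on every line of the board. Taking the iminomethyl (cis) member as our example, we have `O[CH:8]=[CH2:4].[H]/N=C\[CH:2]=O>>[H]/N=C\[C:2](=O)[CH2:4][CH2:8]O`. C4-C2 forms and C8-H2 forms, so two new bonds appear; C2-H2 breaks, and C8-C4 drops to a single bond. The reacting atoms C2, C4, C8 and H2 form a ring of four atoms at the transition state.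

What differs sits directly on C2. In the iminomethyl (cis) and carbamimidoyl members the atom on C2 is a carbon with a double bond to nitrogen, and the carbamimidoyl member carries an amino group on that same carbon. In the diazenyl (cis) member the atom on C2 is itself a nitrogen, doubly bonded to a second nitrogen. In the ethyl member the atom on C2 is a saturated carbon, and the group holds no double bond at all.

What would one say from these drawings alone? The forecaster reasoned that C4 would push electron density into C2 and that the barrier would depend mainly on how electrophilic C2 would be. The forecaster expected that the diazenyl group would be the strongest acceptor of the set and would give the lowest barrier. The forecaster judged that the iminomethyl group would accept less strongly and would come second. The forecaster reasoned that the amino nitrogen of the carbamimidoyl group would blunt the withdrawal felt at C2 and that this member would come third. The forecaster expected that the ethyl group would leave C2 the least electrophilic of the four and would give the highest barrier.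

Now we need energies on the board, and we fix the convention: barriers are counted from the complex of the two partners; unless something else is named they are given in electronic energy, in the gas phase, at ωB97M-V/def2-TZVP//B3LYP-D3(BJ)/def2-SVP. Let us go to the barriers themselves. The blind forecast that the barriers would rise in the order the diazenyl (cis) member, the iminomethyl (cis) member, the carbamimidoyl member and the ethyl member holds as far as the calculation tells them apart: in rising order of the barrier in electronic energy above the complex of the two partners at ωB97M-V/def2-TZVP//B3LYP-D3(BJ)/def2-SVP in the gas phase: the diazenyl (cis) member, 46.0 kcal/mol, and the iminomethyl (cis) member, 46.9 kcal/mol, about the same; the carbamimidoyl member, 49.6 kcal/mol; the ethyl member, 53.0 kcal/mol. Across the series the calculation gives a range of 7.0 kcal/mol between the lowest and the highest value of the barrier in electronic energy above the complex of the two partners at ωB97M-V/def2-TZVP//B3LYP-D3(BJ)/def2-SVP in the gas phase in the series.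

What does the reaction energy look like for each member? In rising order of the reaction energy in electronic energy between the minima at the two ends of the path at ωB97M-V/def2-TZVP//B3LYP-D3(BJ)/def2-SVP in the gas phase: the iminomethyl (cis) member, -24.0 kcal/mol; the carbamimidoyl member, -22.7 kcal/mol, and the diazenyl (cis) member, -22.7 kcal/mol, and the ethyl member, -22.3 kcal/mol, about the same.

We turn from the ends of the path to its saddle point, and one convention comes in before we speak of how far a bond has come: by bond order is meant the Wiberg bond order in the IAO basis, by charge the IAO charge, at B3LYP-D3(BJ)/def2-SVP. The transition state is central in all four members. Let us take the diazenyl (cis) member and put its three distances on the board. The optimised structure has C8-H2 at 1.81 Å and C4-C2 at 1.60 Å and C2-H2 at 1.23 Å at the transition state of the diazenyl (cis) member. At the transition state of the diazenyl (cis) member, C8-H2 is less advanced than C4-C2, and C4-C2 is further along than C2-H2 at the transition state of the diazenyl (cis) member. For the ethyl member we write down C8-H2 at 1.73 Å and C4-C2 at 1.70 Å and C2-H2 at 1.26 Å at the transition state of the ethyl member. At the transition state of the ethyl member, C8-H2 is less advanced than C4-C2, and C4-C2 is further along than C2-H2 at the transition state of the ethyl member.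

The new carbon-carbon bond is the one distance we now follow through all four members. In rising order of the length of C4-C2 at the transition state: the diazenyl (cis) member, 1.60 Å; the carbamimidoyl member, 1.64 Å; the iminomethyl (cis) member, 1.68 Å, and the ethyl member, 1.70 Å, about the same. Does the C4-C2 distance at the transition state go along with the barrier?

Among the four members, in three of the four pairs that differ in both, the lower barrier in electronic energy above the complex of the two partners at ωB97M-V/def2-TZVP//B3LYP-D3(BJ)/def2-SVP in the gas phase goes with the shorter C4-C2 distance at the transition state, in the other one with the longer; in one further pair the barrier differs though that distance does not.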